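What barrier and what transition state belong to the step `COC(=O)C[c:4]1[n:1][n:7](C)[c:3](=O)[o:2]1>>COC(=O)C[C:4]#[N+:1][N-:7]C.O=[C:3]=[O:2]`?

The forecaster could see the drawn structures, the bonds that change, the level and the medium; it could see no number of the calculation, neither an energy nor a distance nor a bond order. As drawn, from left to right, this step is a loss of carbon dioxide from a 1,3,4-oxadiazol-2(3H)-one to a nitrile imine.

Read off the drawing, the ring has five members: C4, N1, N7, C3 and O2. C4 carries a methylene group joined to the methyl ester, N7 carries a methyl group, and C3 carries a carbonyl oxygen outside the ring. Two ring bonds break, C4-O2 and N7-C3. C3 leaves with O2 and the carbonyl oxygen as carbon dioxide, and C3-O2 rises to a double bond. C4, N1 and N7 stay joined in a chain, drawn with a triple bond between C4 and N1, a positive charge on N1 and a negative charge on N7. The ester side chain and the methyl group take no part in the drawn bond changes.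

The forecaster reasoned that carbon dioxide would be a very stable molecule to release, but that the dipole left behind would be a reactive species of high energy. It expected the step to be substantially uphill in enthalpy, and it expected the transition state to resemble the products. The forecaster argued that the reverse addition would be fast with a low barrier, so the transition state should be late, with both breaking bonds long. The forecaster expected C4-O2 to be the more advanced of the two bonds. It reasoned that breaking C4-O2 would let C4 build up triple-bond character toward N1, and that O2 would slide into the linear carbon dioxide. It expected N7-C3 to keep some amide-like overlap until later. The forecaster assumed that the entropy gained from the loss of carbon dioxide would be only partly expressed at the transition state. It guessed a length for each breaking bond and a height for the barrier.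

Now the climb. Energies are given in free energy (low modes after Grimme, 1 M) at ωB97M-V/def2-TZVP//B3LYP-D3(BJ)/def2-SVP in the gas phase, unless something else is named, and a barrier is counted from the minimum at the reactant end of the path. For this ring the climb comes out as a 57.7 kcal/mol barrier in free energy (low modes after Grimme, 1 M) above the minimum at the reactant end of the path at ωB97M-V/def2-TZVP//B3LYP-D3(BJ)/def2-SVP in the gas phase. The blind forecast of 40.0 kcal/mol for the barrier in free energy (low modes after Grimme, 1 M) above the minimum at the reactant end of the path at ωB97M-V/def2-TZVP//B3LYP-D3(BJ)/def2-SVP in the gas phase was 17.7 kcal/mol too low. The step as a whole carries a 40.9 kcal/mol reaction energy in free energy (low modes after Grimme, 1 M) between the minima at the two ends of the path at ωB97M-V/def2-TZVP//B3LYP-D3(BJ)/def2-SVP in the gas phase. The path has a single stage, and the saddle point has a single imaginary frequency of 258i cm-1.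

Next comes the geometry. The ring has a C4-O2 distance of 1.36 Å at the reactant end of the path and an N7-C3 distance of 1.37 Å. The optimised structure then has a C4-O2 distance of 2.43 Å at the transition state. The forecast of 2.10 Å for C4-O2 was 0.33 Å too short. In the same structure the other breaking bond shows an N7-C3 distance of 1.69 Å. The forecast of 1.95 Å for N7-C3 was 0.26 Å too long.

How far have the bonds come? The bond orders are of Wiberg's kind, in the IAO basis and the charges are IAO charges, at B3LYP-D3(BJ)/def2-SVP. In the calculation the breaking bonds appear as C4-O2 with a bond order of 0.12 at the transition state and N7-C3 with a bond order of 0.59. Among the other ring bonds stand C4-N1 with a bond order of 2.19, C3-O2 with a bond order of 1.59 and N1-N7 with a bond order of 1.33. The charges set O2 with a charge of -0.30 e at the reactant end of the path beside O2 with a charge of -0.52 e at the transition state. On the ring carbon they set C4 with a charge of 0.31 e at the reactant end of the path beside C4 with a charge of 0.18 e at the transition state. Along the path C4-O2 changes before N7-C3. C4-O2 makes up 73% of the stretching of the two breaking bonds in the imaginary mode, and N7-C3 makes up 27% of the stretching of the two breaking bonds in the imaginary mode. C4-O2 stands at 89% of its change in bond order at the transition state, and N7-C3 stands at 49% of its change in bond order. The two breaking bonds have made 69% of their change in bond order on average. The blind forecast that the transition state would be late holds: the saddle point is late.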